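Which bonds change in the step below, and how high is its barrier? In `C1COC([C:5]2=[CH:7][C@H:3]([SiH3:1])[CH:6]=[CH:2]2)O1>>C1COC([C:5]2=[CH:2][C@@H:6]([SiH3:1])[CH:3]=[CH:7]2)O1`, a silyl group and one hydrogen sit on C3, the one saturated carbon of the ring, and the ring neighbours of C3 are C7 and C6, each bearing one hydrogen. C5, bonded to C7 and to C2, carries a dioxolane ring, attached through the carbon that stands between its two oxygen atoms. As drawn, from left to right, this step is a [1,5]-sigmatropic shift of a silyl group around a cyclopentadiene ring.

The reactant is a cyclopentadiene, a five-membered carbon ring that runs C5, C7, C3, C6, C2 and back to C5. Its two double bonds are C5-C7 and C6-C2, and C2 bears one hydrogen. The silyl group is the group that shifts: Si1-C3 breaks and Si1-C6 forms, so silicon passes from C3 to its ring neighbour C6. In the ring, C3-C7 rises to a double bond, C2-C5 rises to a double bond, C6-C2 drops to a single bond and C5-C7 drops to a single bond. The five ring carbons stay bonded in the same circle, and the dioxolane ring stays on C5. In the product, C6 is the saturated ring carbon, bearing the silyl group and its hydrogen, and C3 bears one hydrogen alone. Drawn without labels, the product has the constitution of the reactant, with the opposite sense drawn at the silyl-bearing carbon: the two structures are mirror images.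

Electronic energies in the gas phase, barriers from the reactant at its lowest located minimum; both levels on geometries from B3LYP-D3(BJ)/def2-SVP. Between B3LYP/def2-SVP and B3LYP-D3(BJ)/def2-SVP this step's barrier moves by -0.1 kcal/mol: from 15.0 kcal/mol to 14.9 kcal/mol. Its class, 212 steps computed alike, has a median of -0.4 kcal/mol for that change, with eight of ten from -1.1 kcal/mol to +0.4 kcal/mol: this step lies inside that span. A small median move, -0.4 kcal/mol: on a next step of this class computed alike allow for 0.8 kcal/mol around the barrier at B3LYP/def2-SVP with the median added: so near the sum came to the barrier at B3LYP-D3(BJ)/def2-SVP in eight of ten or more of these steps. This step's own sum, 14.6 kcal/mol, misses its barrier at B3LYP-D3(BJ)/def2-SVP by 0.3 kcal/mol: within the allowance.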